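`[H]/N=[C:4]1/C[CH:5]=[C:9](N)[N:2]1O`

A: Start with the bonds. C4-C5 forms and N2-C4 breaks. Around them, N2-C9 rises to a double bond and C9-C5 drops to a single bond.

B: Give me the structures, so that I can follow the labels.

A: The reactant is `[H]/N=[C:4]1/C[CH:5]=[C:9](N)[N:2]1O`, the product `[H]/N=[C:4]1/C[C@H:5]1/[C:9](N)=[N:2]/O`. In the reactant, N2 carries the hydroxyl group and belongs to a ring of five atoms, bonded to C4 on one side and to C9 on the other. C4 bears the imine group outside the ring, and C9 bears the amino group.

B: So N2 lets go of C4 and stays on C9. What becomes of the ring?

A: C5 takes the place that N2 gives up at C4. The unlabelled methylene carbon already links C4 and C5, so the product holds a ring of three carbons. C9, with its amino group and with N2, now hangs on C5 as a side chain.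

B: And at the saddle point, which atoms take part?

A: N2, C4, C5 and C9; there the reacting atoms form a ring of four atoms.

B: Where do the geometries come from?

A: The saddle point and the minima on both sides were optimised at B3LYP-D3(BJ)/def2-SVP. Every other level is a single point on those geometries.

B: Then two things are open. How high is the barrier at each of these levels? And how does the number move against the geometry's own level?

A: The convention comes ahead of any number: energies are given in electronic energy at B3LYP-D3(BJ)/def2-SVP in the gas phase, unless something else is named, and a barrier is counted from the minimum at the reactant end of the path.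

B: Now the barriers, level by level.

A: The calculation gives this for the climb: on the geometries optimised at B3LYP-D3(BJ)/def2-SVP, the saddle point's and those of the minima on both sides, the barrier in electronic energy above the minimum at the reactant end of the path in the gas phase comes to 61.9 kcal/mol at B3LYP-D3(BJ)/def2-SVP, 61.3 kcal/mol at B3LYP/def2-SVP, 64.6 kcal/mol at M06-2X/def2-TZVP and 64.3 kcal/mol at ωB97M-V/def2-TZVP.

B: What about the reaction energies?

A: At the geometry's own level the calculation gives a 26.4 kcal/mol reaction energy in electronic energy between the minima at the two ends of the path at B3LYP-D3(BJ)/def2-SVP in the gas phase. Next comes a 25.3 kcal/mol reaction energy in electronic energy between the minima at the two ends of the path at B3LYP/def2-SVP//B3LYP-D3(BJ)/def2-SVP in the gas phase. Then the calculation gives a 23.6 kcal/mol reaction energy in electronic energy between the minima at the two ends of the path at M06-2X/def2-TZVP//B3LYP-D3(BJ)/def2-SVP in the gas phase. The fourth value is a 24.7 kcal/mol reaction energy in electronic energy between the minima at the two ends of the path at ωB97M-V/def2-TZVP//B3LYP-D3(BJ)/def2-SVP in the gas phase.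

B: Now the shifts of the barrier, in the same order of levels.

A: Going from B3LYP-D3(BJ)/def2-SVP to B3LYP/def2-SVP//B3LYP-D3(BJ)/def2-SVP, in electronic energy in the gas phase, moves the barrier, counted from the minimum at the reactant end of the path, by 0.6 kcal/mol, which counts as about the same.

B: And the next level?

A: Going from B3LYP-D3(BJ)/def2-SVP to M06-2X/def2-TZVP//B3LYP-D3(BJ)/def2-SVP, in electronic energy in the gas phase, raises the barrier, counted from the minimum at the reactant end of the path, by 2.7 kcal/mol.

B: One level remains.

A: Going from B3LYP-D3(BJ)/def2-SVP to ωB97M-V/def2-TZVP//B3LYP-D3(BJ)/def2-SVP, in electronic energy in the gas phase, raises the barrier, counted from the minimum at the reactant end of the path, by 2.4 kcal/mol.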